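Two bonds to make in `O=c1o[c:4](C(F)(F)F)[cH:5][cH:6][cH:8]1.FC(F)(F)[C:9]#[CH:2]>>O=C1O[C@:4]2(C(F)(F)F)[CH:5]=[CH:6][C@H:8]1[C:9](C(F)(F)F)=[CH:2]2`: C8-C9 and C4-C2; every bond already drawn stays in place, at some order. As drawn, from left to right, this step is a Diels-Alder reaction of a 2-pyrone with an alkyne.

Note to self on the partners. The pyrone is `O=c1o[c:4](C(F)(F)F)[cH:5][cH:6][cH:8]1`, a six-membered ring holding one oxygen, a carbonyl carbon and the four carbons C4, C5, C6 and C8. C8 stands next to the carbonyl carbon and carries a hydrogen. C4 stands next to the ring oxygen and carries a trifluoromethyl group. C5 and C6 each carry a hydrogen. The alkyne is `FC(F)(F)[C:9]#[CH:2]`: C9 carries the second trifluoromethyl group, and C2 is the terminal carbon with its hydrogen.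

Pairing by labels: C8, with its hydrogen, bonds to C9, with its trifluoromethyl group. C4, with its trifluoromethyl group, bonds to C2, with its hydrogen.

Read with localised bonds, the pyrone has double bonds at C5-C4 and C8-C6 and a single bond at C6-C5. C5-C4 drops to a single bond, C8-C6 drops to a single bond, and C6-C5 rises to a double bond. C9-C2, a triple bond in the alkyne, drops to a double bond.

What is new in `O=C1O[C@:4]2(C(F)(F)F)[CH:5]=[CH:6][C@H:8]1[C:9](C(F)(F)F)=[CH:2]2`: a six-membered carbon ring through C4, C5, C6, C8, C9 and C2, with the carbonyl carbon and ring oxygen now forming a bridge between C4 and C8. C4 now bears the ring oxygen, its trifluoromethyl group, C5 and C2. C8 bears its hydrogen, the carbonyl carbon, C6 and C9.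

Counted from the separated molecules: electronic energies, gas phase, geometries from B3LYP-D3(BJ)/def2-SVP throughout. This step's barrier is 20.0 kcal/mol at M06-2X/def2-TZVP and 19.7 kcal/mol at ωB97M-V/def2-TZVP: it moves by -0.3 kcal/mol. Of its class 163 steps are computed alike: for them that move has a median of -0.5 kcal/mol, and eight of ten lie between -1.0 kcal/mol and -0.1 kcal/mol: this step lies inside that span. A small median move, -0.5 kcal/mol: what counts on a next step of this class computed alike is the allowance, 0.5 kcal/mol around the barrier at M06-2X/def2-TZVP with the median added: it held in eight of ten or more of these steps. For this step too the sum came within the allowance: 19.5 kcal/mol, 0.2 kcal/mol from its barrier at ωB97M-V/def2-TZVP; taken as it is, the barrier at M06-2X/def2-TZVP misses that at ωB97M-V/def2-TZVP by 0.3 kcal/mol; this step is itself among the 163 steps counted.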